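`C/[CH:1]=[CH:8]\CC#N.Clc1ccc([C:5](=[O:10])[O:9][OH:4])cc1>>C[C@H:1]1[C@@H:8](CC#N)[O:4]1.Clc1ccc([C:5]([OH:10])=[O:9])cc1`

`C/[CH:1]=[CH:8]\CC#N.C1CC1[C:5](=[O:10])[O:9][OH:4]>>C[C@H:1]1[C@@H:8](CC#N)[O:4]1.C1CC1[C:5]([OH:10])=[O:9]`

One class holds both reactions shown: taken from left to right as drawn, either one is an epoxidation of an alkene by a peracid (the Prilezhaev reaction).

The 4-chlorophenyl member and the cyclopropyl member differ at one position: the group on C5 is a 4-chlorophenyl group in the one and a cyclopropyl group in the other. On the left-hand side of each reaction stand two separate molecules: the alkene, with its double bond between C1 and C8, and a peracid, in which C5 carries the doubly bonded O10 and a chain of O9, O4 and H4. On the right-hand side stand two separate molecules again: an epoxide, whose ring consists of C1, C8 and O4, and a carboxylic acid, in which the former H4 is bonded to O10. The right-hand side has three bonds that the left-hand side lacks: C1-O4, C8-O4 and H4-O10. Two bonds of the left-hand side are gone: O4-H4 and O4-O9. C1-C8, double on the left, is single in the ring. C5-O10, double on the left, is single on the right, and O9-C5, single on the left, is double on the right. The group that varies is bonded directly to C5 on both sides, and C5 is an atom whose bonds to O9 and O10 change. On the left-hand side the group belongs to the same molecule as O4 and H4, with O9 between C5 and O4. On the right-hand side it stands in the carboxylic acid, apart from the epoxide ring.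

The four numbers rest on the structures optimised in the gas phase; the reaction energies compared are electronic ones, from the single level B3LYP-D3(BJ)/def2-SVP; both reaction energies are defined alike: the difference between the separate, relaxed molecules of the two sides, with the left-hand side subtracted; which member has the lower, that is the more negative, reaction energy is said only for differences above 1.0 kcal/mol. The reaction energies in the gas phase are -51.1 kcal/mol (the 4-chlorophenyl member) and -50.1 kcal/mol (the cyclopropyl member); the two differ by 1.0 kcal/mol: too close to call. Taken in a conductor-like polarizable continuum model of toluene, the reaction energy is -52.5 kcal/mol in the 4-chlorophenyl member's case and -51.3 kcal/mol in the cyclopropyl member's, so that the 4-chlorophenyl member lies 1.2 kcal/mol lower. On paper, the cyclopropyl member's reaction forwards and the 4-chlorophenyl member's backwards add up to an exchange, whose energy is the cyclopropyl member's reaction energy less the 4-chlorophenyl member's. The shifts from the gas phase to the conductor-like model of toluene are -1.4 kcal/mol (the 4-chlorophenyl member) and -1.2 kcal/mol (the cyclopropyl member); with its sign, the difference is +1.0 kcal/mol before and +1.2 kcal/mol after the change, 0.2 kcal/mol apart. From 412 reactions of this class 570 pairs were formed and counted: this change of medium shifts a reaction energy by 1.5 kcal/mol and the difference within a pair by 0.2 kcal/mol, median sizes; in eight pairs out of ten the difference changes by at most 0.5 kcal/mol; for the 314 pairs that can be ranked in the gas phase, the ranking in the conductor-like model of toluene is the same in 302, reversed in none and too close to call in 12; this pair was itself counted. In the case of one more pair from this class, estimate the difference in the conductor-like model of toluene by the one in the gas phase; eight times out of ten the two lie within 0.5 kcal/mol; in 302 of the 314 ranked pairs the lower member stays the same; one reaction energy alone shifts by 1.5 kcal/mol in the median, at least double the 0.2 kcal/mol of a difference; whether the continuum model is right in itself, these counts do not say. The rule, applied to this pair, misses by 0.2 kcal/mol, within the 0.5 kcal/mol allowed; in the gas phase no lower member can be named, while in the conductor-like model of toluene the 4-chlorophenyl member lies lower.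

How often such an estimate holds was counted on some computed cases of the class; for further cases it may hold less often.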